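`COc1ccc(/[CH:5]=[N+:4](/C)[O-:9])cc1.C1[CH:1]=[CH:3]1`

Student: When this nitrone adds to cyclopropene, where along the path do the two new bonds close, and how high is the barrier?

Tutor: Start with the ring of five reacting atoms: C5, N4 and O9 from the nitrone, C1 and C3 from the alkene. The nitrone is `COc1ccc(/[CH:5]=[N+:4](/C)[O-:9])cc1`. In it C5 carries the methoxyphenyl ring and is drawn with a double bond to N4; N4 carries a methyl group and a formal positive charge; O9 carries the formal negative charge. The other molecule is cyclopropene, `C1[CH:1]=[CH:3]1`, a ring of three carbons in which C1 and C3 share the double bond. The product is `COc1ccc([C@@H:5]2[N:4](C)[O:9][C@@H:3]3C[C@H:1]23)cc1`.

Now read off what has to happen. C5-C1 forms. O9-C3 forms. C5-N4 drops to a single bond, and C1-C3 drops to a single bond. In the product the formal charges on N4 and O9 are gone, and the three-membered carbon ring is still there, fused to the new ring along C1-C3. The calculation follows the exo arrangement.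

The drawings leave several things open. How far apart are the ends of the two molecules at the reactant end of the bond-changing stretch? What does the climb cost? Do the two new bonds change side by side or one after the other? And where do the atoms stand at the product end?

Two conventions come ahead of any number. For the energies, energies are given in electronic energy at B3LYP-D3(BJ)/def2-SVP in the gas phase, unless something else is named, and a barrier is counted from the complex of the two partners. For the bonds, by bond order is meant the Wiberg bond order in the IAO basis, by charge the IAO charge.

Look at the reactant end, and there at the two gaps that are to close, the one at the carbon end of the nitrone and the one at its oxygen end. In the computed path, 3% into the stretch of the path in which the bonds change, the electronic energy at B3LYP-D3(BJ)/def2-SVP in the gas phase stands at 5.5 kcal/mol above the complex of the two partners; C5-C1 is 2.77 Å long (bond order 0.05), O9-C3 is 2.53 Å long (0.07).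

Next comes the top of the path. The saddle point stands for an 11.8 kcal/mol barrier in electronic energy above the complex of the two partners at B3LYP-D3(BJ)/def2-SVP in the gas phase. A single-point energy on the same geometry yields a 14.7 kcal/mol barrier in electronic energy above the complex of the two partners at ωB97M-V/def2-TZVP//B3LYP-D3(BJ)/def2-SVP in the gas phase.

What about the order of the two new bonds? The bond orders along the path settle it: along the path O9-C3 and C5-C1 change together.

Finally, turn to the product end and look at the same two contacts again, now as the bonds that close the new ring, and at the energy beside them. There, 97% into the stretch of the path in which the bonds change, the electronic energy at B3LYP-D3(BJ)/def2-SVP in the gas phase stands at 29.3 kcal/mol below the complex of the two partners; C5-C1 is 1.68 Å long (bond order 0.90), O9-C3 is 1.52 Å long (0.90).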